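`C[C@@H:7](Cc1ccccc1)[C:3](=O)[CH:5]=[N+:2]=[N-:4]>>C[C@@H:7](Cc1ccccc1)[CH:5]=[C:3]=O.[N:2]#[N:4]`

`C[C@@H:7](C1OCCO1)[C:3](=O)[CH:5]=[N+:2]=[N-:4]>>C[C@@H:7](C1OCCO1)[CH:5]=[C:3]=O.[N:2]#[N:4]`

The pair shown is made of two reactions of a single class: each time, from left to right as drawn, a Wolff rearrangement.

The benzyl member and the 1,3-dioxolan-2-yl member share their reacting atoms: C7, C3, C5, N2 and N4, with the same labels in each. On the left-hand side of each reaction stands a single molecule, a diazoketone in which C3 carries the carbonyl oxygen and links C7 to the diazo carbon C5. On the right-hand side stand two molecules: a ketene, in which C5 is bonded to C3 and to C7, and dinitrogen, made up of N2 and N4. In both reactions C7-C5 forms, a bond that the left-hand side lacks. C7-C3 breaks, and C5-N2 breaks. C3-C5 rises to a double bond. N2-N4, drawn as a double bond on the left-hand side, is a triple bond on the right-hand side. The one group that is changed is attached to C7: a benzyl group in the benzyl member, joined through its methylene carbon, and a 1,3-dioxolan-2-yl group in the 1,3-dioxolan-2-yl member, joined through the ring carbon that stands between the two oxygen atoms. On each side the group sits directly on C7, an atom whose bonds change; C3 on the left-hand side and C5 on the right-hand side lie next to C7, one atom away from the group.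

Two reaction energies within 1.0 kcal/mol of each other are too close to call; otherwise the more negative one is named as the lower; reactants and products keep their gas-phase structures, and the solvent model is applied to these in a single-point calculation; the four reaction energies are electronic energies, computed at B3LYP-D3(BJ)/def2-SVP; a reaction energy is, for both members, the difference between the separate, relaxed molecules of the two sides, left-hand side subtracted from right-hand side.

In the gas phase, -20.7 kcal/mol is computed as the reaction energy of the benzyl member, -23.1 kcal/mol as that of the 1,3-dioxolan-2-yl member, so that the 1,3-dioxolan-2-yl member lies 2.4 kcal/mol lower.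

The benzyl member's reaction energy in a conductor-like polarizable continuum model of acetonitrile amounts to -18.1 kcal/mol, the 1,3-dioxolan-2-yl member's to -20.6 kcal/mol, so that the 1,3-dioxolan-2-yl member lies 2.5 kcal/mol lower.

Run the 1,3-dioxolan-2-yl member's reaction forwards and the benzyl member's backwards, on paper: the energy of that exchange is the 1,3-dioxolan-2-yl member's reaction energy less the benzyl member's.

On going from the gas phase to the conductor-like model of acetonitrile the reaction energy of the benzyl member shifts by +2.6 kcal/mol, the one of the 1,3-dioxolan-2-yl member by +2.5 kcal/mol; with its sign, the difference is -2.4 kcal/mol before and -2.5 kcal/mol after the change, 0.1 kcal/mol apart.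

For this class the count runs over 135 pairs, which draw on 108 reactions: by size, reaction energies shift by 2.5 kcal/mol in the median and differences change by 0.6 kcal/mol; eight in ten differences change by no more than 1.0 kcal/mol; a lower member is named in the gas phase in 63 pairs; in the conductor-like model of acetonitrile that member stays lower in 50, gives way in none, and the call is too close in 13; this pair is one of the pairs counted for the class.

If a further pair from the class is to be judged, take the difference as it stands in the gas phase and use that value in the conductor-like model of acetonitrile: eight pairs out of ten stay within 1.0 kcal/mol; in 50 of the 63 ranked pairs the lower member stays the same; for a single reaction energy the median shift is 2.5 kcal/mol: at least twice a difference's 0.6 kcal/mol; the accuracy of the continuum model is not what these counts test.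

Carried over unchanged, this pair's difference would be off by 0.1 kcal/mol, within the 1.0 kcal/mol allowed; the 1,3-dioxolan-2-yl member stays the lower member, in the gas phase and in the conductor-like model of acetonitrile.

How often such an estimate holds was counted on some computed cases of the class; for further cases it may hold less often.

For steps of this kind the more reliable ωB97M-V/def2-TZVP puts the gas-phase reaction energy about 11 kcal/mol lower than B3LYP-D3(BJ)/def2-SVP does.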